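Which bonds have to be made and broken in this reaction, `Cl/[CH:4]=[CH:1]/[CH:9]=[CH2:3].C/[CH:5]=[CH:6]/C#N>>C[C@@H:5]1[CH2:3][CH:9]=[CH:1][C@H:4](Cl)[C@H:6]1C#N`?

The step drawn here, read from left to right, is a Diels-Alder reaction.

Start with the bonds, one group at a time. Two new carbon-carbon bonds have to be made, C3-C5 and C4-C6, and no bond breaks outright. Three bonds drawn as double bonds each drop to a single bond: C3-C9, C1-C4 and C5-C6. One bond drawn as a single bond, C9-C1, rises to a double bond.

Now look at what carries those atoms. The diene `[CH2:3]=[CH:9]/[CH:1]=[CH:4]/Cl` is a chain of four carbons, with its double bonds at C1-C4 and C3-C9, joined through the single bond C9-C1. C3 is a methylene end with two hydrogens, and C4 at the other end bears a chlorine atom and one hydrogen. The inner atoms C1 and C9 carry one hydrogen each. The dienophile `C/[CH:5]=[CH:6]/C#N` has its double bond at C5-C6. C5 bears a methyl group and a hydrogen, and C6 bears a cyano group and a hydrogen. As drawn, the methyl and cyano groups stand trans across C5-C6.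

The labels give the pairing: the methylene end C3 meets the methyl-bearing C5, and the chlorine-bearing C4 meets the cyano-bearing C6. At the saddle point the reacting atoms form a ring of six atoms, on the exo path.

What is new in `C[C@@H:5]1[CH2:3][CH:9]=[CH:1][C@H:4](Cl)[C@H:6]1C#N` is a six-membered carbon ring with one double bond, C9-C1. C3 is now a ring methylene, and C4, C5 and C6 are drawn as stereocentres.

Both barriers are electronic energies in the gas phase, counted from the separated molecules, on geometries from B3LYP-D3(BJ)/def2-SVP.

Between B3LYP-D3(BJ)/def2-SVP and B3LYP-D3(BJ)/def2-TZVP this step's barrier moves by +3.6 kcal/mol: from 14.1 kcal/mol to 17.7 kcal/mol.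

Among the 3,831 steps of its class computed alike the median move is +4.1 kcal/mol; between +3.3 kcal/mol and +5.1 kcal/mol lie eight of ten: this step lies inside that span.

What to allow for on a next step of this class computed alike: 1.0 kcal/mol around the barrier at B3LYP-D3(BJ)/def2-SVP with the class's median added, as in eight of ten or more of these steps.

Held against this step: the sum, 18.2 kcal/mol, lies 0.5 kcal/mol from the barrier at B3LYP-D3(BJ)/def2-TZVP, 17.7 kcal/mol: inside the allowance.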